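Seeing the structures, the forecaster thought that sulfur dioxide would leave the ring in one concerted act, with both carbon-sulfur bonds breaking together.

What is there to work with? The reactant `C[Si](C)(C)O[C@@H:3]1[CH:9]=[CH:7][CH2:8][S:1]1(=O)=O` is a five-membered ring of S1, C3, C9, C7 and C8. C3 carries the trimethylsilyloxy group and C8 is a methylene end. Both are bonded to S1, and C9 and C7 share the double bond of the ring. C3-S1 and C8-S1 break, S1 leaves with its two oxygens, and the four carbons remain as an open chain, the diene `C=C/C=C\O[Si](C)(C)C`.

What should the climb cost? The forecaster reasoned that the cost would lie in stretching two carbon-sulfur bonds at once, before the new pi bonds had formed. It argued that the oxygen lone pair on C3 would ease that cost slightly, since it would stabilise a partial positive charge developing there.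

How far should each bond stretch? The forecaster reasoned that the same oxygen would make the two bonds unequal. C3-S1 should stretch beyond C8-S1 at the transition state, and C8-S1 should stretch less as the bond to the unsubstituted methylene end.

Where on the path should the transition state stand? The forecaster judged that both bonds would be clearly elongated yet unbroken there, with the diene only partly formed. It concluded that the transition state would be central.

Now the calculation, and the two bonds to sulfur come up for measure. The optimised ring starts with C3-S1 at 1.90 Å at the reactant end of the path and C8-S1 at 1.84 Å. On the oxygen-bearing side, the saddle point of the calculation has C3-S1 at 2.45 Å at the transition state. The forecast of 2.55 Å for C3-S1 came out 0.10 Å too long, which counts as a hit. On the methylene side stands C8-S1 at 2.08 Å. The forecast of 2.25 Å for C8-S1 came out 0.17 Å too long.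

What does the transition state look like beyond its lengths? By bond order is meant the Wiberg bond order in the IAO basis, by charge the IAO charge, at B3LYP-D3(BJ)/def2-SVP. Sulfur appears with two values along the way, S1 with a charge of 1.85 e at the reactant end of the path and S1 with a charge of 1.50 e at the transition state. The bonds to it carry a C3-S1 bond order of 0.28 and a C8-S1 bond order of 0.52. Within the carbon chain the calculation has a C3-C9 bond order of 1.25, a C9-C7 bond order of 1.61 and a C7-C8 bond order of 1.22. Put as progress, C3-S1 stands at 59% of its change in bond order, and C8-S1 stands at 34% of its change in bond order. The two breaking bonds have made 47% of their change in bond order on average, and the step has a synchronicity of 0.73 at the transition state. The blind forecast that the transition state would be central holds: the saddle point is central.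

What remains is the height of the climb. Energies are given in electronic energy at ωB97M-V/def2-TZVP//B3LYP-D3(BJ)/def2-SVP in the gas phase, unless something else is named, and a barrier is counted from the minimum at the reactant end of the path. The path has a single stage, from the ring to the diene and `O=S=O`. The ring opening carries a reaction energy in electronic energy between the minima at the two ends of the path at ωB97M-V/def2-TZVP//B3LYP-D3(BJ)/def2-SVP in the gas phase that comes to 7.8 kcal/mol.

How does the barrier respond to a surrounding medium? Going from the gas phase to a conductor-like polarizable continuum model of toluene at B3LYP-D3(BJ)/def2-SVP, in electronic energy, moves the barrier, counted from the reactant at its lowest located minimum, by 0.1 kcal/mol, which counts as about the same. For the polar partner of that pair, going from the gas phase to a conductor-like polarizable continuum model of acetonitrile at B3LYP-D3(BJ)/def2-SVP, in electronic energy, moves the barrier, counted from the reactant at its lowest located minimum, by 0.3 kcal/mol, which counts as about the same.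

And how much does the height depend on the method? With the saddle point and the minima on both sides kept as optimised at B3LYP-D3(BJ)/def2-SVP, the barrier in electronic energy above the minimum at the reactant end of the path in the gas phase comes to 14.4 kcal/mol at B3LYP-D3(BJ)/def2-SVP, 24.3 kcal/mol at M06-2X/6-31G(d), 20.1 kcal/mol at PBE0-D3(BJ)/def2-SVP, 21.8 kcal/mol at ωB97X-D/def2-SVP and 28.4 kcal/mol at ωB97M-V/def2-TZVP. The blind forecast of 32.0 kcal/mol for the barrier in electronic energy above the minimum at the reactant end of the path at ωB97M-V/def2-TZVP//B3LYP-D3(BJ)/def2-SVP in the gas phase came out 3.6 kcal/mol too high.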